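Let us put the step on the board: `CS[C:1](=[S:7])[O:8][c:6]1ccccc1C(F)F>>CS[C:1]([S:7][c:6]1ccccc1C(F)F)=[O:8]`. C6-S7 forms and C6-O8 breaks, so the ring carbon C6 gives up O8 and takes on S7, and both of those atoms remain attached to C1. As drawn, O8-C1 rises to a double bond and C1-S7 drops to a single bond. C1 keeps its methylsulfanyl group on both sides of the arrow, and the ring carbon next to C6 carries the difluoromethyl group on both sides as well.

The step drawn here, read from left to right, is a 1,3 shift of an aryl group from oxygen to sulfur in O-aryl thiono compounds.

So what do we want to know about it? How high does the saddle point stand above the reactant? Where does the product lie against the reactant? And how far does each of these numbers differ from one level of theory to another?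

We have the saddle point and the minima on both sides as optimised at B3LYP-D3(BJ)/def2-SVP in gas phase. Those structures stay on the board for the whole discussion, and every other level we bring in is a single point on them.

Before we write any energy, the convention: what follows is electronic energy at B3LYP-D3(BJ)/def2-SVP in the gas phase, with each barrier counted from the reactant at its lowest located minimum, wherever nothing else is named.

For the saddle point we have drawn, the calculation finds a barrier that comes to 39.7 kcal/mol in electronic energy above the reactant at its lowest located minimum at B3LYP-D3(BJ)/def2-SVP in the gas phase. At the other end of the step, the product comes with a reaction energy of -11.9 kcal/mol in electronic energy between the reactant and the product, each at its lowest located minimum at B3LYP-D3(BJ)/def2-SVP in the gas phase.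

Now we leave the structures alone and change the level. We begin with PBE0-D3(BJ)/def2-SVP, which keeps the basis set of the geometry's own level. Our saddle point now carries a barrier that comes to 40.4 kcal/mol in electronic energy above the reactant at its lowest located minimum at PBE0-D3(BJ)/def2-SVP//B3LYP-D3(BJ)/def2-SVP in the gas phase. The two minima on either side are separated by a reaction energy of -12.2 kcal/mol in electronic energy between the reactant and the product, each at its lowest located minimum at PBE0-D3(BJ)/def2-SVP//B3LYP-D3(BJ)/def2-SVP in the gas phase. Going from B3LYP-D3(BJ)/def2-SVP to PBE0-D3(BJ)/def2-SVP//B3LYP-D3(BJ)/def2-SVP, in electronic energy in the gas phase, moves the barrier, counted from the reactant at its lowest located minimum, by 0.7 kcal/mol: the two values count as about the same.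

The same basis set goes with the next name on the board, ωB97X-D/def2-SVP. Here the computed saddle point has a barrier that comes to 43.8 kcal/mol in electronic energy above the reactant at its lowest located minimum at ωB97X-D/def2-SVP//B3LYP-D3(BJ)/def2-SVP in the gas phase. The two ends of the step show a reaction energy of -11.8 kcal/mol in electronic energy between the reactant and the product, each at its lowest located minimum at ωB97X-D/def2-SVP//B3LYP-D3(BJ)/def2-SVP in the gas phase. Going from B3LYP-D3(BJ)/def2-SVP to ωB97X-D/def2-SVP//B3LYP-D3(BJ)/def2-SVP, in electronic energy in the gas phase, raises the barrier, counted from the reactant at its lowest located minimum, by 4.1 kcal/mol.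

What happens if we hold that density functional and change the basis set? That brings us to ωB97X-D/6-311+G(d,p). The saddle point there has a barrier that comes to 41.3 kcal/mol in electronic energy above the reactant at its lowest located minimum at ωB97X-D/6-311+G(d,p)//B3LYP-D3(BJ)/def2-SVP in the gas phase. For the two ends we write down a reaction energy of -14.0 kcal/mol in electronic energy between the reactant and the product, each at its lowest located minimum at ωB97X-D/6-311+G(d,p)//B3LYP-D3(BJ)/def2-SVP in the gas phase. Going from B3LYP-D3(BJ)/def2-SVP to ωB97X-D/6-311+G(d,p)//B3LYP-D3(BJ)/def2-SVP, in electronic energy in the gas phase, raises the barrier, counted from the reactant at its lowest located minimum, by 1.6 kcal/mol.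

One name remains, M06-2X/6-311+G(d,p), which pairs that second basis set with another density functional. On our structures the saddle point now has a barrier that comes to 42.9 kcal/mol in electronic energy above the reactant at its lowest located minimum at M06-2X/6-311+G(d,p)//B3LYP-D3(BJ)/def2-SVP in the gas phase. The product end of the step comes with a reaction energy of -12.6 kcal/mol in electronic energy between the reactant and the product, each at its lowest located minimum at M06-2X/6-311+G(d,p)//B3LYP-D3(BJ)/def2-SVP in the gas phase. Going from B3LYP-D3(BJ)/def2-SVP to M06-2X/6-311+G(d,p)//B3LYP-D3(BJ)/def2-SVP, in electronic energy in the gas phase, raises the barrier, counted from the reactant at its lowest located minimum, by 3.2 kcal/mol.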